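Bonds to make and break, from the drawing: `COc1ccccc1[C:9]#[N+:1][CH-:5][C:4](C)=[CH2:2]>>COc1ccccc1[C:9]1=[N:1][CH:5]=[C:4](C)[CH2:2]1`. As drawn, from left to right, this step is a 1,5-electrocyclisation of a C-vinyl nitrile ylide. One bond is new on the product side: C9-C2, between the carbon that carries the aryl ring and the terminal methylene carbon of the vinyl part. No bond is lost outright, as every pair of atoms joined on the left stays joined on the right. The other changes are changes of drawn multiplicity. C9-N1, drawn triple in the reactant, drops to a double bond. C4-C2 drops to a single bond. C5-C4 rises to a double bond. The reactant is an open chain with separated formal charges: N1 carries a formal plus, and C5, a carbon with one hydrogen, carries a formal minus. The product is a five-membered ring with one nitrogen in it, and it carries no formal charge at all. At one end of the new bond, C9 bears a benzene ring with a methoxy group ortho to the point of attachment. At the other end, C2 has two hydrogens, and on the product side it is the ring's methylene carbon. C4, the neighbour of C2, bears a methyl group. The level is B3LYP-D3(BJ)/def2-SVP in the gas phase, for geometries and harmonic frequencies too; in this class one molecule becomes another; both reaction energies are taken between the reactant and the product, each at its lowest located minimum, the reactant side's energy being taken off the product side's. A correction of +1.8 kcal/mol leads from this step's reaction energy of -41.4 kcal/mol in electronic energy to -39.6 kcal/mol with zero-point energy. The correction is a change in zero-point energy, the energy that every vibration keeps even at absolute zero: no molecule is gained or lost here, so the correction reflects stiffer or softer vibrations, not more or fewer of them. For the 14,077 computed steps of whatever class in which one molecule becomes another, the largest with 26 non-hydrogen atoms, the corrections centre on a median of 0.0 kcal/mol, with four in five between -0.9 kcal/mol and +1.8 kcal/mol; a step of an unknown class can go by its electronic reaction energy alone, give or take 1.8 kcal/mol. Within the class, over 99 counted steps, the correction has its median at +1.9 kcal/mol; +1.6 kcal/mol to +2.1 kcal/mol holds four of five; this step's own correction lies inside that range. The finer rule puts the reaction energy with zero-point energy of a further step of the class at its electronic reaction energy plus 1.9 kcal/mol, margin 0.3 kcal/mol, that range's farthest reach from its median; neither margin says how accurate a reaction energy is at this level: each measures the spread of the correction. On this step the coarser rule adds nothing: -41.4 kcal/mol against -39.6 kcal/mol computed, 1.8 kcal/mol apart, inside the coarser rule's margin of 1.8 kcal/mol. With the class's median instead, -41.4 kcal/mol plus 1.9 kcal/mol makes -39.5 kcal/mol, 0.1 kcal/mol away from the computed -39.6 kcal/mol, inside the class's margin of 0.3 kcal/mol; the nearer estimate is the class's. This step's electronic reaction energy is better taken from ωB97M-V/def2-TZVP, which on the same geometries gives -49.0 kcal/mol.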